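The groups on the reacting atoms can be read straight from `NC(=O)[C:1](/[CH:7]=[CH:5]/COC[CH:9]=[CH2:8])=[CH2:3]>>NC(=O)[C:1]1=[CH:7][C@H:5]2COC[C@@H:9]2[CH2:8][CH2:3]1`. C1 bears the primary amide group and is doubly bonded to C3, a methylene end. C1 is also bonded to C7, and a double bond joins C7 and C5. C5 carries a methylene group that leads through the ether oxygen and a second methylene group to C9, and C9 is doubly bonded to the terminal C8. As drawn, from left to right, this step is an intramolecular Diels-Alder reaction. Two bonds form, C5-C9 and C3-C8. C7-C1 rises to a double bond, while C5-C7, C1-C3 and C9-C8 each drop to a single bond. The product as drawn holds a six-membered carbon ring fused to a five-membered ether ring, and the amide group sits on the ring double bond. The path studied here has a trans transition state.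

The forecaster reasoned that an amide-bearing diene facing an unactivated alkene offered no strong polarization to lower the barrier. It reasoned that the tether would pay much of the entropic cost and hold the dienophile near the diene. The forecaster assumed that the s-cis form needed by the diene lay off its lowest minimum. It judged that the trans path would force the tether to reach across awkwardly. The barrier was expected to sit somewhat above that of an ordinary pairing of unactivated partners. For the reaction energy the forecaster reasoned that two pi bonds were traded for two sigma bonds. It thought that the fused ether ring would take back some of that gain. It reasoned that conjugation between the amide and the new ring alkene would partly compensate. The step was expected to be strongly downhill yet smaller in magnitude than an intermolecular case.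

From here on, unless the sentence names something else, read every energy as electronic energy at ωB97M-V/def2-TZVP on geometries from B3LYP-D3(BJ)/def2-SVP in the gas phase and every barrier as measured from the reactant at its lowest located minimum. The calculation finds a 23.3 kcal/mol barrier at ωB97M-V/def2-TZVP//B3LYP-D3(BJ)/def2-SVP in the gas phase, in electronic energy, above the reactant at its lowest located minimum. The blind forecast of 27.0 kcal/mol for the barrier in electronic energy above the reactant at its lowest located minimum at ωB97M-V/def2-TZVP//B3LYP-D3(BJ)/def2-SVP in the gas phase was 3.7 kcal/mol too high.

The minimum that the path itself starts from is a starting point of its own, and the count from it yields a 22.3 kcal/mol barrier at ωB97M-V/def2-TZVP//B3LYP-D3(BJ)/def2-SVP in the gas phase, in electronic energy, above the minimum at the reactant end of the path.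

Turning to the level of theory, one set of structures, the saddle point and the minima on both sides as optimised at B3LYP-D3(BJ)/def2-SVP, gives a barrier in electronic energy above the reactant at its lowest located minimum in the gas phase of 18.7 kcal/mol at B3LYP-D3(BJ)/def2-SVP, 23.7 kcal/mol at B3LYP/6-31G(d), 22.2 kcal/mol at M06-2X/6-311+G(d,p), 22.3 kcal/mol at ωB97X-D/def2-SVP and 23.3 kcal/mol at ωB97M-V/def2-TZVP. Three of the other levels have a shift stated against the level of the geometries. Set against B3LYP-D3(BJ)/def2-SVP, B3LYP/6-31G(d)//B3LYP-D3(BJ)/def2-SVP raises the barrier, counted from the reactant at its lowest located minimum, by 5.0 kcal/mol; both barriers are in electronic energy in the gas phase. Likewise, set against B3LYP-D3(BJ)/def2-SVP, M06-2X/6-311+G(d,p)//B3LYP-D3(BJ)/def2-SVP raises the barrier, counted from the reactant at its lowest located minimum, by 3.5 kcal/mol; both barriers are in electronic energy in the gas phase. In the same way, set against B3LYP-D3(BJ)/def2-SVP, ωB97X-D/def2-SVP//B3LYP-D3(BJ)/def2-SVP raises the barrier, counted from the reactant at its lowest located minimum, by 3.6 kcal/mol; both barriers are in electronic energy in the gas phase.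

The step closes with a reaction energy of -40.1 kcal/mol at ωB97M-V/def2-TZVP//B3LYP-D3(BJ)/def2-SVP in the gas phase, in electronic energy, between the minima at the two ends of the path. The calculation also has a reaction energy of -39.3 kcal/mol at ωB97M-V/def2-TZVP//B3LYP-D3(BJ)/def2-SVP in the gas phase, in electronic energy, between the reactant and the product, each at its lowest located minimum. The level of the geometries gives a reaction energy of -37.4 kcal/mol at B3LYP-D3(BJ)/def2-SVP in the gas phase, in electronic energy, between the minima at the two ends of the path. The blind forecast of -37.0 kcal/mol for the reaction energy in electronic energy between the reactant and the product, each at its lowest located minimum at ωB97M-V/def2-TZVP//B3LYP-D3(BJ)/def2-SVP in the gas phase was 2.3 kcal/mol too high.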